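I begin with what the forecaster could see. It had the structures, the bonds that change, the level and the medium. The calculation's numbers stayed hidden from it. I start from the drawn step too: `CC(=O)[C:8]#[N+:1][N-:7]C.CCO[C:5](C)=[CH2:4]>>CCO[C@:5]1(C)[C:8](C(C)=O)=[N:1][N:7](C)[CH2:4]1`

As drawn, from left to right, this step is a 1,3-dipolar cycloaddition of a nitrile imine to an alkene. Partner A is `C[N-:7][N+:1]#[C:8]C(C)=O`, which bears N1, N7 and C8, and partner B is `[CH2:4]=[C:5](C)OCC`, which bears C4 and C5.

I read the atoms off the drawing. C8 carries the acetyl group. N7 carries a methyl group. N1 stands between them. C5 bears the ethoxy group and a methyl group, and C4 is the methylene end. C8-C5 forms and N7-C4 forms, so a five-membered ring closes. C8-N1 drops to a double bond. C5-C4 drops to a single bond.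

Now the forecaster's line of thought. The forecaster reasoned that the acetyl group would make partner A electron poor, with the electrophilic character on C8. It reasoned that the ethoxy group would make partner B electron rich, with the nucleophilic charge on C4. The forecaster concluded that the natural pairing would send C4 toward C8. The drawn step joins C8 to C5, and the forecaster judged that pairing a mismatch. That mismatch should raise the barrier. Partner A should still be a reactive dipole with a low cost of distortion, and that should restrain the barrier.

The same thinking should shape the geometry. The forecaster expected N7-C4 to be the shorter contact since C4 should be the nucleophilic end. It expected C8-C5 to be the longer contact since C5 should be the reluctant end. The forecaster reasoned that a strongly exothermic step should have an early transition state. Both forming bonds should still be long there.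

I turn to the calculation and commit to one question at a time. How high is the climb? The level is ωB97M-V/def2-TZVP//B3LYP-D3(BJ)/def2-SVP in the gas phase, the energies are given in electronic energy and a barrier is counted from the separated molecules, unless something else is named. The calculation first offers a 9.1 kcal/mol barrier above the separated molecules, in electronic energy at B3LYP-D3(BJ)/def2-SVP in the gas phase. The climb I judge by is a 15.8 kcal/mol barrier above the separated molecules, in electronic energy at ωB97M-V/def2-TZVP//B3LYP-D3(BJ)/def2-SVP in the gas phase. The blind forecast of 13.0 kcal/mol for the barrier in electronic energy above the separated molecules at ωB97M-V/def2-TZVP//B3LYP-D3(BJ)/def2-SVP in the gas phase came out 2.8 kcal/mol too low.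

What does reaching the saddle point cost each partner? The electronic distortion energy of partner A at B3LYP-D3(BJ)/def2-SVP in the gas phase, 16.9 kcal/mol, is larger than that of partner B, 10.1 kcal/mol. Against that cost stands an electronic interaction energy of -18.0 kcal/mol between the two distorted partners at the transition state at B3LYP-D3(BJ)/def2-SVP in the gas phase. And the frontier orbitals? The gap from the HOMO of partner B to the LUMO of partner A at B3LYP-D3(BJ)/def2-SVP, 4.5 eV, is smaller than the gap from the HOMO of partner A to the LUMO of partner B at B3LYP-D3(BJ)/def2-SVP, 7.3 eV. Now the whole step. Its balance comes to a -65.7 kcal/mol reaction energy between the separate, relaxed molecules of the two sides, in electronic energy at ωB97M-V/def2-TZVP//B3LYP-D3(BJ)/def2-SVP in the gas phase.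

Next I look at the saddle point itself. It has a single imaginary frequency of 336i cm-1. The path runs in one stage. The reacting atoms form a ring of five atoms there.

I take the carbon-carbon contact. The optimised structure has C8-C5 at 2.45 Å at the transition state. The forecast of 2.45 Å for C8-C5 came out exactly right, which counts as a hit.

I move to the carbon-nitrogen contact. The same structure has N7-C4 at 2.32 Å. The forecast of 2.15 Å for N7-C4 came out 0.17 Å too short. The finished ring has C8-C5 at 1.54 Å at the product end of the path and N7-C4 at 1.46 Å.

How far have the bonds come? I fix the terms here: by bond order is meant the Wiberg bond order in the IAO basis, by charge the IAO charge, at B3LYP-D3(BJ)/def2-SVP. The saddle point carries a C8-C5 bond order of 0.21 at the transition state and an N7-C4 bond order of 0.24. The bonds already present carry a C8-N1 bond order of 1.93, a C5-C4 bond order of 1.56 and an N7-N1 bond order of 1.50. C8-C5 has covered 22% of the way to its product bond order, and N7-C4 has covered 25% of the way to its product bond order. At the transition state, N7-C4 and C8-C5 are about equally far along. The two forming bonds have made 24% of their change in bond order on average at the transition state. On the position of the saddle point along the path: the blind forecast that the transition state would be early holds: this is an early transition state.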